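What can be read off the drawing before any number is asked for? The reactant `CC[N:7]([CH:8]=[O:5])[CH3:1]` is a formamide whose nitrogen N7 carries three groups: an ethyl group, a methyl group at C1, and the formyl carbon C8. C8 bears the hydrogen H8 and the oxygen O5, and C1 holds H1 among its hydrogens. The products are `[C-:8]#[O+:5]`, `[CH2:1]=[N:7]CC` and `[H][H]`. Four bonds must change as drawn. H1-H8 forms. C8-H8 breaks, C1-H1 breaks and N7-C8 breaks. In the drawn products N7-C1 rises to a double bond and C8-O5 rises to a triple bond. The reacting atoms C1, N7, C8, H8 and H1 make up a ring of five atoms at the transition state.

What would one guess from this alone? The forecaster reasoned that the two carbon-hydrogen bonds are costly to give up and that the amide bond holds extra bonding that would have to be surrendered. It expected a costly climb for that reason. The forecaster judged that the three products together should lie above the amide in energy, so the transition state should resemble the products. The forecaster argued that the two hydrogens would have to meet before N7-C8 had reason to let go. It expected H1-H8 to come first and the loss of N7-C8 to come in a distinguishable second phase, so the path should run in two stages through its one transition state.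

A sceptic needs conventions before numbers. On the energies: unless something else is named, an energy here is an electronic energy at B3LYP-D3(BJ)/def2-SVP in the gas phase, and a barrier is counted from the minimum at the reactant end of the path. On the bonds: bond orders are Wiberg bond orders in the IAO basis and charges are IAO charges.

Where do the four bonds stand at the reactant end of the stretch, and what has been paid there? The calculation gives a point for this: 1% into the stretch of the path in which the bonds change, the electronic energy at B3LYP-D3(BJ)/def2-SVP in the gas phase stands at 25.0 kcal/mol above the minimum at the reactant end of the path; H1-H8 is 1.93 Å long (bond order 0.01), C8-H8 is 1.13 Å long (0.88), C1-H1 is 1.10 Å long (0.94), N7-C8 is 1.48 Å long (1.02).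

The next thing to know is the height of the top. The calculation gives an 89.3 kcal/mol barrier in electronic energy above the minimum at the reactant end of the path at B3LYP-D3(BJ)/def2-SVP in the gas phase. A second treatment on the same geometries gives a 91.3 kcal/mol barrier in electronic energy above the minimum at the reactant end of the path at ωB97M-V/def2-TZVP//B3LYP-D3(BJ)/def2-SVP in the gas phase. On the height, the blind forecast of 82.0 kcal/mol for the barrier in electronic energy above the minimum at the reactant end of the path at B3LYP-D3(BJ)/def2-SVP in the gas phase came out 7.3 kcal/mol too low.

Where along the stretch does that top lie? According to the calculation, the transition state comes at 49% of the stretch of the path in which the bonds change. On its character, the blind forecast that the transition state would be late holds: judged by how far the bond changes have come, the transition state is late.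

Now the sequence, which has to be asked bond by bond. For the two bonds to H1 the calculation finds that along the path C1-H1 and H1-H8 change together. For the two carbon-hydrogen bonds it finds that along the path C1-H1 and C8-H8 change together. The midpoints can be set side by side: H1-H8 is half changed at 44% of the stretch of the path in which the bonds change, and N7-C8 is half changed at 47% of that stretch. On the sequence: the blind forecast that H1-H8 would change before N7-C8 along the path stays open: the calculation does not settle it. On the number of phases: the forecast that the path would run in two stages does not hold: the path runs in one stage.

What remains to be looked at is the product end: how long the dihydrogen bond is there, what remains between N7 and C8, and where the energy stands. The calculation shows that 97% into the stretch of the path in which the bonds change, the electronic energy at B3LYP-D3(BJ)/def2-SVP in the gas phase stands at 69.7 kcal/mol above the minimum at the reactant end of the path; H1-H8 is 0.76 Å long (bond order 0.96), C8-H8 is 2.23 Å long (0.03), C1-H1 is 2.55 Å long (0.01), N7-C8 is 2.16 Å long (0.19).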